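`C[C:7](=[CH2:2])[C:9](F)=[CH2:8].FC[CH:6]=[O:1]`

The ring in which the bonds change has six atoms at the saddle point: C2, C7, C9, C8, O1 and C6, in that order around it. This saddle point is endo. The step as drawn is `C[C:7](=[CH2:2])[C:9](F)=[CH2:8].FC[CH:6]=[O:1]>>C[C:7]1=[C:9](F)[CH2:8][O:1][C@H:6](CF)[CH2:2]1`. As drawn, from left to right, this step is a hetero-Diels-Alder reaction of a diene with a heterodienophile.

Which bonds change? Reading the two sides, C2-C6 and C8-O1 are the new bonds. C7-C9 rises to a double bond. C2-C7 drops to a single bond, C9-C8 drops to a single bond, and C6-O1 drops to a single bond. The methyl group stays on C7, the fluorine on C9 and the fluoromethyl group on C6.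

Where do the structures come from? The saddle point and the minima on both sides were optimised at B3LYP-D3(BJ)/def2-SVP, and every other level here is a single point on those geometries. Two questions stay open. What does each of the other levels do to the barrier? And how high is the barrier at each of them?

Unless something else is named, an energy here is an electronic energy at B3LYP-D3(BJ)/def2-SVP in the gas phase and a barrier is counted from the separated molecules. What does the dispersion term do? At B3LYP-D3(BJ)/def2-SVP, in electronic energy, the D3(BJ) dispersion term lowers the barrier, counted from the separated molecules, by 7.2 kcal/mol.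

What comes with a change of basis set alone? In electronic energy in the gas phase, the change from B3LYP-D3(BJ)/def2-SVP to B3LYP-D3(BJ)/6-31G(d)//B3LYP-D3(BJ)/def2-SVP moves the barrier, counted from the separated molecules, by 0.7 kcal/mol: the two values count as about the same. In electronic energy in the gas phase, the change from B3LYP-D3(BJ)/def2-SVP to B3LYP-D3(BJ)/def2-TZVP//B3LYP-D3(BJ)/def2-SVP raises the barrier, counted from the separated molecules, by 5.0 kcal/mol.

What comes with a change of functional alone? In electronic energy in the gas phase, the change from B3LYP-D3(BJ)/def2-SVP to PBE0-D3(BJ)/def2-SVP//B3LYP-D3(BJ)/def2-SVP lowers the barrier, counted from the separated molecules, by 1.9 kcal/mol. And with a change of functional and basis set at once? In electronic energy in the gas phase, the change from B3LYP-D3(BJ)/def2-SVP to PBE0-D3(BJ)/def2-TZVP//B3LYP-D3(BJ)/def2-SVP raises the barrier, counted from the separated molecules, by 2.0 kcal/mol.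

How high, then, is the barrier at each of these levels? One set of structures, the saddle point and the minima on both sides as optimised at B3LYP-D3(BJ)/def2-SVP, gives a barrier in electronic energy above the separated molecules in the gas phase of 16.7 kcal/mol at B3LYP-D3(BJ)/def2-SVP, 23.9 kcal/mol at B3LYP/def2-SVP, 16.0 kcal/mol at B3LYP-D3(BJ)/6-31G(d), 21.7 kcal/mol at B3LYP-D3(BJ)/def2-TZVP, 14.8 kcal/mol at PBE0-D3(BJ)/def2-SVP and 18.7 kcal/mol at PBE0-D3(BJ)/def2-TZVP.

What of the energy of the whole step, from the two reactants to the product? The step carries a reaction energy of -29.9 kcal/mol at B3LYP-D3(BJ)/def2-SVP in the gas phase, in electronic energy, between the separate, relaxed molecules of the two sides. Beside that stands a reaction energy of -24.8 kcal/mol at B3LYP/def2-SVP//B3LYP-D3(BJ)/def2-SVP in the gas phase, in electronic energy, between the separate, relaxed molecules of the two sides. Next comes a reaction energy of -29.6 kcal/mol at B3LYP-D3(BJ)/6-31G(d)//B3LYP-D3(BJ)/def2-SVP in the gas phase, in electronic energy, between the separate, relaxed molecules of the two sides. Then comes a reaction energy of -22.4 kcal/mol at B3LYP-D3(BJ)/def2-TZVP//B3LYP-D3(BJ)/def2-SVP in the gas phase, in electronic energy, between the separate, relaxed molecules of the two sides. After it there is a reaction energy of -38.4 kcal/mol at PBE0-D3(BJ)/def2-SVP//B3LYP-D3(BJ)/def2-SVP in the gas phase, in electronic energy, between the separate, relaxed molecules of the two sides. The series closes with a reaction energy of -32.5 kcal/mol at PBE0-D3(BJ)/def2-TZVP//B3LYP-D3(BJ)/def2-SVP in the gas phase, in electronic energy, between the separate, relaxed molecules of the two sides.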